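`[c:3]1(-[n:6]2[n:2]nc3cc(c[n:7][c:9]23)C(=O)O)[c:1](cc2C(CCC(c2[cH:4]1)(C)C)(C)C)[CH3:8]`

Beside the bond N6-C3 stand, on one side, a triazole ring fused to a pyridine ring and, on the other, a benzene ring fused to a saturated ring that carries methyl groups: `[c:3]1(-[n:6]2[n:2]nc3cc(c[n:7][c:9]23)C(=O)O)[c:1](cc2C(CCC(c2[cH:4]1)(C)C)(C)C)[CH3:8]`. Of the four atoms beside the axis, C9 belongs to a fused ring, N2 is bare, C1 bears a methyl group and C4 bears a hydrogen. The pyridine nitrogen N7 is bonded to C9, H4 is the hydrogen on C4, and H8 belongs to the methyl group on C1. What happens here is a turn around the bond that joins two aromatic rings, through the flat form. The carboxylic acid group sits on the pyridine ring, several bonds away from the axis, and every bond of the drawing stays in place from start to end. OrbMol v2 (a neural network potential) produced the energies and geometries. The drawing leaves several questions open. Which atoms meet when the two rings pass through a common plane? How far apart do the ring planes lie at the start, at the top of the path and at the end? How near do N7 and H4 come, and how near do N2 and H8 come? Does the axis itself stretch, and does the angle at N6 open? How high does the barrier lie, and does the end lie level with the start? In the flat form C9 lines up with C4, and N2 with C1. Only this passage was computed, not the one that brings C9 past C1. The shape along the path comes first. Before the turn the angle between the two ring planes is about 55°, at the saddle point 0°, after the turn about 55°. At the saddle point the torsion angle C9-N6-C3-C1 comes to 180°. At the saddle point, where C9 meets C4, N7···H4 is down to 2.16 Å. Where N2 passes C1, N2···H8 closes to 2.54 Å in the transition state. N6-C3 is 1.44 Å in the transition state, against 1.43 Å before the turn and 1.43 Å after the turn. The angle C9-N6-C3 moves from 129° through 131° at the saddle point to 129°. With the shape in hand, the energies come next. Barriers count from the starting form, in gas-phase electronic energy, if nothing else is said. The passage costs a 3.4 kcal/mol barrier in electronic energy. The path started from one initial conformer. Alongside it stands a barrier of 4.8 kcal/mol in free energy at 298 K, Grimme's treatment of low modes. The end lies at 0.0 kcal/mol in electronic energy against the start, which counts as level. The free energy of the step at 298 K comes to 0.0 kcal/mol. The potential approximates ωB97M-V with def2-TZVPD.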